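`CC(C)/[CH:7]=[CH:9]/[CH2:8][N+:1](C)(C)[O-:2]`

On C7, the alkene carbon at the end of the chain, the amine oxide `CC(C)/[CH:7]=[CH:9]/[CH2:8][N+:1](C)(C)[O-:2]` carries an isopropyl group; C8, the methylene carbon at the other end of the allyl chain, is bound to N1, which bears two methyl groups, the oxide oxygen O2 and a formal positive charge. The partner `C[N+:1](C)([O-:2])[CH2:8]/[CH:9]=[CH:7]/C1CC1` has the same chain and the same nitrogen end, with a cyclopropyl ring on C7 in place of the isopropyl group. For the isopropyl member the step is `CC(C)/[CH:7]=[CH:9]/[CH2:8][N+:1](C)(C)[O-:2]>>CC(C)[C@H:7]([CH:9]=[CH2:8])[O:2][N:1](C)C`. C7-O2 forms and C8-N1 breaks, while C7-C9 drops to a single bond and C9-C8 rises to a double bond. The product `[CH2:8]=[CH:9][C@H:7]([O:2][N:1](C)C)C(C)C` has O2 on C7, and N1 carries no formal charge. The varied group stands on C7, an atom that gains a bond, and C9 lies between it and C8, the atom that loses one.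

The forecaster reasoned that both groups are secondary alkyl substituents of similar size. It expected the comparison to hinge on electronics at C7. The forecaster pictured an allyl fragment with some cationic character at C7 in the transition state. A cyclopropyl ring should stabilize such electron deficiency well, because its bent ring bonds could donate into a developing empty orbital. Isopropyl would offer only ordinary donation from its carbon-hydrogen bonds, and its two methyl groups would sweep out more volume near the forming bond. Any effect on the alkene in the reactant was thought to cancel largely. The forecaster concluded that the cyclopropyl member would have the lower barrier, and that the partial charge at C7 would limit the gap.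

Unless something else is named, an energy here is an electronic energy at ωB97M-V/def2-TZVP on geometries from B3LYP-D3(BJ)/def2-SVP in the gas phase and a barrier is counted from the reactant at its lowest located minimum. On the direction of the effect, the blind forecast that the cyclopropyl member would have the lower barrier holds: the barrier in electronic energy above the reactant at its lowest located minimum at ωB97M-V/def2-TZVP//B3LYP-D3(BJ)/def2-SVP in the gas phase for the cyclopropyl member, 20.1 kcal/mol, is lower than that for the isopropyl member, 21.2 kcal/mol. The blind forecast of 1.5 kcal/mol for the gap by which the cyclopropyl member would lie below the other, both barriers taken in electronic energy above the reactant at its lowest located minimum at ωB97M-V/def2-TZVP//B3LYP-D3(BJ)/def2-SVP in the gas phase, came out 0.4 kcal/mol too large, which counts as a hit. In the calculation, the barrier in electronic energy above the reactant at its lowest located minimum at ωB97M-V/def2-TZVP//B3LYP-D3(BJ)/def2-SVP in the gas phase of the isopropyl member lies 1.1 kcal/mol above that of the cyclopropyl member.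

Each transition state can now be read bond by bond. Bond orders are Wiberg bond orders in the IAO basis, at B3LYP-D3(BJ)/def2-SVP. The question at the varied carbon concerns C7-O2, and then C8-N1. The optimised structures have 2.17 Å for C7-O2 and 2.18 Å for C8-N1 at the transition state of the cyclopropyl member, beside 2.18 Å for C7-O2 and 2.14 Å for C8-N1 at the transition state of the isopropyl member. The two members are about the same in the C7-O2 distance, the mean share of their change in bond order that the two forming and breaking bonds have made and the synchronicity, all at the transition state. For the breaking bond, C8-N1 at the transition state of the isopropyl member, 2.14 Å, is shorter than that bond at the transition state of the cyclopropyl member, 2.18 Å. Each member also has its own balance between the two bonds: at the transition state of the cyclopropyl member, C7-O2 is less advanced than C8-N1, and at the transition state of the isopropyl member, C8-N1 is further along than C7-O2. Along the path, the transition state is central in both members. At the end of the step, the reaction energy in electronic energy between the reactant and the product, each at its lowest located minimum at ωB97M-V/def2-TZVP//B3LYP-D3(BJ)/def2-SVP in the gas phase for the cyclopropyl member, -12.3 kcal/mol, and that for the isopropyl member, -12.7 kcal/mol, are about the same. A last comparison takes the energies of the geometry's own level: the barrier in electronic energy above the reactant at its lowest located minimum at B3LYP-D3(BJ)/def2-SVP in the gas phase for the cyclopropyl member, 9.9 kcal/mol, and that for the isopropyl member, 9.9 kcal/mol, are about the same.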